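Bonds to make and break in `C=[C:4](C)[C:9](=O)[N:2]=[C:7]=N>>[H]/N=[C:7](/[N:2]=[C:9]=O)[C:4](=C)C`: C7-C4 has to form and C4-C9 has to break. Its class: steps of two public data sets, computed anew, in which bonds between the same elements form, break and change their order in the same pattern.

The reactant is an acyl carbodiimide. Read from the left, it opens with an isopropenyl group: C4 carries a methylene end through a double bond and a methyl group through a single bond, and its remaining bond runs to the carbonyl carbon C9. C9 bears the carbonyl oxygen and, through a single bond, N2. N2 is the inner nitrogen of the carbodiimide unit, double-bonded to the central carbon C7, and C7 is also double-bonded to the outer nitrogen, which carries one hydrogen. The molecule is an open chain with no ring as drawn. The reacting atoms run in the order C4, C9, N2, C7, so C4 and C7 stand at the two ends of that stretch, with C9 and N2 between them.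

The isopropenyl group is the part that changes its place: C4 gives up C9 and is bound to C7. The methylene end and the methyl group stay on C4. C4-C9 breaks and C7-C4 forms in the same step. N2-C9 rises to a double bond, and C7-N2 drops to a single bond. At the saddle point the reacting atoms C4, C9, N2 and C7 form a ring of four atoms.

The product is new at two carbons: C9 now bears N2 and the oxygen alone, as an isocyanate, and C7 now bears the isopropenyl group, N2 through a single bond, and the outer nitrogen as an imine.

The geometries come from B3LYP-D3(BJ)/def2-SVP; the barriers, electronic energies in the gas phase, count from the minimum at the reactant end of the path. Between B3LYP/def2-SVP and B3LYP-D3(BJ)/def2-SVP this step's barrier moves by -1.1 kcal/mol: from 59.8 kcal/mol to 58.7 kcal/mol. That move has a median of -0.6 kcal/mol in its class (135 steps computed alike) and runs from -1.4 kcal/mol to +0.3 kcal/mol in eight of ten: this step lies inside that span. In eight of ten or more of these steps the class's median, added to the barrier at B3LYP/def2-SVP, gave the barrier at B3LYP-D3(BJ)/def2-SVP to within 0.9 kcal/mol: on a next step of the class computed alike allow for that much. For this step too the sum came within the allowance: 59.2 kcal/mol, 0.5 kcal/mol from its barrier at B3LYP-D3(BJ)/def2-SVP; taken as it is, the barrier at B3LYP/def2-SVP misses that at B3LYP-D3(BJ)/def2-SVP by 1.1 kcal/mol; this step is one of the 135 steps counted.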